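`C[C:4]#[N+:6][CH2-:9].CC(C)[C:8]#[C:7]C>>CC(C)[C:8]1=[C:7](C)[C:4](C)=[N:6][CH2:9]1`

`[CH:4]#[N+:6][CH2-:9].CC(C)[C:8]#[C:7]C>>CC(C)[C:8]1=[C:7](C)[CH:4]=[N:6][CH2:9]1`

One class holds both reactions shown: taken from left to right as drawn, either one is a 1,3-dipolar cycloaddition of a nitrile ylide to an alkyne.

The methyl member carries a methyl group on C4 where the hydrogen member carries a hydrogen atom, and that is the single change between the two reactions. On the left-hand side of each reaction stand two molecules. One is the nitrile ylide: C4 is joined by a triple bond to N6, which bears a positive formal charge, and N6 is joined to the methylene carbon C9, which bears a negative formal charge. The other is an alkyne with a triple bond between C7 and C8, a methyl group on C7 and an isopropyl group on C8. On the right-hand side stands one molecule, a five-membered ring of C4, N6, C9, C8 and C7, with no formal charges. In both members the ring has two new bonds, C4-C7 and C9-C8, and no bond is gone. C7 and C8 are joined there by a double bond, and N6 is joined to C4 by a double bond. The group that is changed sits on C4, an atom of the new bond C4-C7, on the left-hand side and on the right-hand side alike.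

Lower means further towards the negative; at 1.0 kcal/mol or less apart, two reaction energies are too close to call; what is compared throughout is the reaction energy at B3LYP-D3(BJ)/def2-SVP in the gas phase; the same structures, optimised at B3LYP-D3(BJ)/def2-SVP, are used for both kinds of energy, and the harmonic frequencies come from that level; both reaction energies are defined alike: the difference between the separate, relaxed molecules of the two sides, with the left-hand side subtracted; free energy is meant at 298.15 K, with each molecule as an ideal gas at 1 atm; two molecules end as one in both reactions: translation and rotation are given up for vibration, a loss of entropy that the free energy counts and the electronic energy does not.

The reaction energies in electronic energy are -90.8 kcal/mol (the methyl member) and -89.5 kcal/mol (the hydrogen member): a difference of 1.3 kcal/mol, and the methyl member lies lower.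

In free energy, -72.2 kcal/mol is computed as the reaction energy of the methyl member, -70.7 kcal/mol as that of the hydrogen member; the methyl member's reaction energy is the lower of the two, by 1.5 kcal/mol.

Subtracting the methyl member's reaction energy from the hydrogen member's gives the energy of a formal exchange: the hydrogen member's reaction forwards, the methyl member's backwards.

On going from electronic energy to free energy the reaction energy of the methyl member shifts by +18.6 kcal/mol, the one of the hydrogen member by +18.8 kcal/mol; that takes the difference from +1.3 kcal/mol to +1.5 kcal/mol: a change of 0.2 kcal/mol.

Within the class (175 counted pairs from 187 reactions), the median shift of a reaction energy is 19.3 kcal/mol in size, the median change of a difference 0.4 kcal/mol; eight in ten differences change by 0.8 kcal/mol or less; ranking is possible in electronic energy for 99 pairs: in free energy the ranking comes out the same in 82, opposite in none, too close to call in 17; this pair is part of that count.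

If the pair is a new one of this class, no correction is applied: the difference in electronic energy is taken over in free energy, and eight times out of ten that misses by 0.8 kcal/mol or less; in 82 of the 99 ranked pairs the lower member stays the same; for a single reaction energy the median shift is 19.3 kcal/mol, two times the difference's 0.4 kcal/mol or more; agreement between the two settings is counted; the accuracy of the harmonic treatment is a separate matter.

The rule, applied to this pair, misses by 0.2 kcal/mol, within the 0.8 kcal/mol allowed; the methyl member stays the lower member, in electronic energy and in free energy.

How often such an estimate holds was counted on some computed cases of the class; for further cases it may hold less often.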